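What happens in this step, atom by atom, and what margin do I keep on a further step of the same kind?

Start with the groups at the reacting atoms in `CC[C:5](CC)=[C:1]=O.CO[C:2]#[CH:8]>>CC[C:5]1(CC)[C:1](=O)[C:2](OC)=[CH:8]1`. As drawn, from left to right, this step is a [2+2] cycloaddition of a ketene with an alkyne to a cyclobutenone.

The ketene `CC[C:5](CC)=[C:1]=O` has C1 as its central carbon, double-bonded to the oxygen on one side and to C5 on the other, and C5 bears two ethyl groups. The alkyne `CO[C:2]#[CH:8]` is built around the triple bond C2-C8: C2 carries a methoxy group through its oxygen, and C8 carries a hydrogen. Of the four reacting atoms, C8 alone bears a hydrogen.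

On the product side stands one molecule, `CC[C:5]1(CC)[C:1](=O)[C:2](OC)=[CH:8]1`. It holds one ring of four carbons. Two bonds form. C5-C8 is a new bond from the diethyl-substituted carbon of the ketene to the hydrogen-bearing end of the alkyne. C1-C2 is a new bond from the central carbon of the ketene to the methoxy-bearing end of the alkyne. No bond breaks. C5-C1 drops to a single bond. C2-C8, triple in the alkyne, is a double bond in the product. C1 is now the carbonyl carbon of the ring, with C5 and C2 as its ring neighbours.

All energies are electronic energies in the gas phase; each reaction energy is taken between the separate, relaxed molecules of the two sides; the geometries come from B3LYP-D3(BJ)/def2-SVP and stay the same at both levels. This step's reaction energy is -48.9 kcal/mol at M06-2X/def2-TZVP and -53.5 kcal/mol at ωB97M-V/def2-TZVP: the reaction energy shifts by -4.6 kcal/mol. In this class, with 108 steps counted, shifts run from -4.7 kcal/mol to -2.8 kcal/mol in eight cases of ten, with a median of -3.8 kcal/mol; among those counted, this step lies inside that span. For a further step of this class, the class's rule gives that step's reaction energy at ωB97M-V/def2-TZVP as the one at M06-2X/def2-TZVP less 3.8 kcal/mol, give or take 1.0 kcal/mol, as far as that span reaches from the median; such a margin covers the move from one level to the other and says nothing of the error left at the second. For this step the rule yields -48.9 kcal/mol less 3.8 kcal/mol, that is -52.7 kcal/mol, where ωB97M-V/def2-TZVP gives -53.5 kcal/mol, 0.8 kcal/mol away, inside the margin; taken over unchanged, the value at M06-2X/def2-TZVP would lie 4.6 kcal/mol from the one at ωB97M-V/def2-TZVP.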